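What can be read off the drawing before any number is asked for? The reactant `C[n:3]1[nH][c:6](=O)[c:5](=O)[n:4][cH:9]1` is a six-membered ring. N3 carries a methyl group and is joined to C9, the ring carbon that bears a hydrogen. C9 is joined on its other side to N4, and N4 to C5. C5 and C6 each carry a carbonyl oxygen and are joined to each other. C6 is also bonded to the ring nitrogen that bears a hydrogen, and that nitrogen is the neighbour of N3. The product `C[N:3]1N[C:6](=O)[CH:9]1[N:4]=[C:5]=O` is a four-membered ring with an isocyanate group hanging from C9. To get there, C6-C5 breaks and C6-C9 forms. In the drawing C5 leaves the ring and stays attached through N4 alone.

What would one make of this from the structures? The forecaster reasoned that a conjugated ring is given up for a small ring, so the climb should be costly. It argued that a product lying above the reactant should put the saddle point late. The forecaster pictured the carbonyl carbon C6 migrating with no charge or radical to help it, so that the old bond would have to be given up before the new one could pay anything back. It expected C6-C5 to change before C6-C9. The forecaster thought that the lone pair on N4 could push toward C5 as C6 departs, and it expected a single passage with no intermediate hidden in it.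

Before any of this can be weighed, two conventions have to be known. For the energies: energies are given in electronic energy at B3LYP-D3(BJ)/def2-SVP in the gas phase, unless something else is named, and a barrier is counted from the minimum at the reactant end of the path. For the bonds: by bond order is meant the Wiberg bond order in the IAO basis, by charge the IAO charge.

Now the path itself. The thing to watch is C6, and how it stands to its old partner C5 and its new partner C9 at the top of the profile. There, 50% into the stretch of the path in which the bonds change, the electronic energy at B3LYP-D3(BJ)/def2-SVP in the gas phase stands at 76.8 kcal/mol above the minimum at the reactant end of the path; C6-C9 is 2.35 Å long (bond order 0.11), C6-C5 is 2.22 Å long (0.35). Where does the saddle point lie on this scale? In the calculation the transition state comes at 51% of the stretch of the path in which the bonds change. On its position, the blind forecast that the transition state would be late does not hold: judged by how far the bond changes have come, the transition state is early.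

How high is the top? The path shows a barrier of 76.8 kcal/mol in electronic energy above the minimum at the reactant end of the path at B3LYP-D3(BJ)/def2-SVP in the gas phase. A sceptic wants a second opinion on the same geometry, and that is a barrier of 76.0 kcal/mol in electronic energy above the minimum at the reactant end of the path at ωB97M-V/def2-TZVP//B3LYP-D3(BJ)/def2-SVP in the gas phase. As for the height, the blind forecast of 58.0 kcal/mol for the barrier in electronic energy above the minimum at the reactant end of the path at B3LYP-D3(BJ)/def2-SVP in the gas phase was 18.8 kcal/mol too low.

Which of the two bonds at C6 is further on at the summit? The computed bond orders say that at the transition state, C6-C5 is further along than C6-C9. Along the path, C6-C5 is half changed at 45% of the stretch of the path in which the bonds change, and C6-C9 is half changed at 69% of that stretch. The sequence: the blind forecast that C6-C5 would change before C6-C9 along the path has the numbers leaning in its favour: they put C6-C5 ahead, though not by enough on every measure for a firm call.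

Is there a pause anywhere on the way? The forecast that the path would run in one stage holds: the path runs in one stage.

What remains to be looked at is the product end, where C6 sits in its new ring and C5 belongs to the isocyanate arm: 99% into the stretch of the path in which the bonds change, the electronic energy at B3LYP-D3(BJ)/def2-SVP in the gas phase stands at 38.5 kcal/mol above the minimum at the reactant end of the path; C6-C9 is 1.75 Å long (bond order 0.78), C6-C5 is 2.77 Å long (0.00).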